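Start with what you can read off the drawing: `C[C:2]#[N+:9][CH2-:7].COc1cccc([C:5]#[C:8]C)c1>>COc1cccc([C:5]2=[C:8](C)[CH2:7][N:9]=[C:2]2C)c1`. What sits on the reacting atoms? Take the left-hand molecule. C2 carries a methyl group and is triple-bonded to N9, which bears the formal positive charge; N9 is bonded to C7, a methylene end with the formal negative charge. And the right-hand molecule? It is an alkyne with two different ends: C5 carries a phenyl ring with a methoxy group meta to the alkyne, and C8 carries a methyl group. The step drawn here, read from left to right, is a 1,3-dipolar cycloaddition of a nitrile ylide to an alkyne.

Which bonds change? Two bonds form, both between the partners. C2-C5 joins the methyl-bearing carbon of the ylide to the aryl-bearing carbon of the alkyne, and C7-C8 joins the methylene end to the methyl-bearing carbon of the alkyne. C5-C8 is a triple bond in the alkyne and a double bond in the product. The carbon-nitrogen triple bond of the ylide becomes a carbon-nitrogen double bond.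

What is new in `COc1cccc([C:5]2=[C:8](C)[CH2:7][N:9]=[C:2]2C)c1`? A neutral five-membered ring, holding one carbon-carbon double bond and one carbon-nitrogen double bond. C7 is now a ring methylene group between N9 and C8, and C2 stands between N9 and C5.

Barriers from the separated molecules, in electronic energy, in the gas phase, on geometries optimised at B3LYP-D3(BJ)/def2-SVP. -8.4 kcal/mol: by so much this step's barrier moves from B3LYP/def2-SVP, 14.9 kcal/mol, to B3LYP-D3(BJ)/def2-SVP, 6.5 kcal/mol. For that change the class's median is -6.3 kcal/mol over 143 steps computed alike; eight of ten lie between -9.1 kcal/mol and -5.2 kcal/mol; this step lies inside that span. For a next step computed alike expect the barrier at B3LYP-D3(BJ)/def2-SVP within 2.8 kcal/mol of its barrier at B3LYP/def2-SVP plus the class's median: the sum lay that near in eight of ten or more of the steps counted. This step's own barriers, 14.9 kcal/mol at B3LYP/def2-SVP and 6.5 kcal/mol at B3LYP-D3(BJ)/def2-SVP, differ by 8.4 kcal/mol; once the median is added the distance is 2.1 kcal/mol (the sum: 8.6 kcal/mol): within the allowance. This step belongs to the 143 steps counted.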